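Look at the two partners as drawn, and start with the atoms that will react. In `N#CC[C:7](CC#N)=[S+:2][O-:8]`, C7 carries two methylene arms, each ending in a cyano group, and it is double-bonded to S2, which bears the positive charge and holds O8 with the negative one. In `FC(F)(F)OC[C:5]#[CH:9]`, C5 of the triple bond carries a methylene group with a trifluoromethoxy group on it, while C9 is the terminal carbon with its one hydrogen. Now write the whole step: `N#CC[C:7](CC#N)=[S+:2][O-:8].FC(F)(F)OC[C:5]#[CH:9]>>N#CC[C:7]1(CC#N)[S:2][O:8][C:5](COC(F)(F)F)=[CH:9]1`.

As drawn, from left to right, this step is a 1,3-dipolar cycloaddition of a sulfine (a thiocarbonyl oxide) to an alkyne.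

What must change? Two bonds form, C7-C9 and O8-C5, and the product holds a ring of five atoms: C7, S2, O8, C5 and C9. C7-S2 drops to a single bond, and C9-C5 is drawn triple on the left and double on the right.

So you have two open questions. How high is the saddle point on the way there, and how much does that figure depend on the level you ask? What follows is electronic energy at B3LYP-D3(BJ)/def2-SVP in the gas phase wherever nothing else is named, with each barrier counted from the separated molecules. The saddle point and the minima on both sides were optimised at B3LYP-D3(BJ)/def2-SVP, and each further level here is a single point on those geometries. The calculation starts you off with an 8.4 kcal/mol barrier in electronic energy above the separated molecules at B3LYP-D3(BJ)/def2-SVP in the gas phase. Between the two sides it places a -68.2 kcal/mol reaction energy in electronic energy between the separate, relaxed molecules of the two sides at B3LYP-D3(BJ)/def2-SVP in the gas phase.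

What does M06-2X/def2-TZVP say? You get an 18.8 kcal/mol barrier in electronic energy above the separated molecules at M06-2X/def2-TZVP//B3LYP-D3(BJ)/def2-SVP in the gas phase, along with a -56.1 kcal/mol reaction energy in electronic energy between the separate, relaxed molecules of the two sides at M06-2X/def2-TZVP//B3LYP-D3(BJ)/def2-SVP in the gas phase. Set against B3LYP-D3(BJ)/def2-SVP, M06-2X/def2-TZVP//B3LYP-D3(BJ)/def2-SVP raises the barrier, counted from the separated molecules, by 10.5 kcal/mol, both in electronic energy in the gas phase.

Next, take ωB97M-V/def2-TZVP. Here you read an 18.2 kcal/mol barrier in electronic energy above the separated molecules at ωB97M-V/def2-TZVP//B3LYP-D3(BJ)/def2-SVP in the gas phase, along with a -57.0 kcal/mol reaction energy in electronic energy between the separate, relaxed molecules of the two sides at ωB97M-V/def2-TZVP//B3LYP-D3(BJ)/def2-SVP in the gas phase. Set against B3LYP-D3(BJ)/def2-SVP, ωB97M-V/def2-TZVP//B3LYP-D3(BJ)/def2-SVP raises the barrier, counted from the separated molecules, by 9.9 kcal/mol, both in electronic energy in the gas phase.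

The last two levels share one functional and differ in basis set. What do you find with ωB97X-D/def2-TZVP? The calculation brings a 21.2 kcal/mol barrier in electronic energy above the separated molecules at ωB97X-D/def2-TZVP//B3LYP-D3(BJ)/def2-SVP in the gas phase, and with it a -54.2 kcal/mol reaction energy in electronic energy between the separate, relaxed molecules of the two sides at ωB97X-D/def2-TZVP//B3LYP-D3(BJ)/def2-SVP in the gas phase. Set against B3LYP-D3(BJ)/def2-SVP, ωB97X-D/def2-TZVP//B3LYP-D3(BJ)/def2-SVP raises the barrier, counted from the separated molecules, by 12.8 kcal/mol, both in electronic energy in the gas phase.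

And with ωB97X-D/6-311+G(d,p)? There you have a 15.6 kcal/mol barrier in electronic energy above the separated molecules at ωB97X-D/6-311+G(d,p)//B3LYP-D3(BJ)/def2-SVP in the gas phase, and with it a -64.4 kcal/mol reaction energy in electronic energy between the separate, relaxed molecules of the two sides at ωB97X-D/6-311+G(d,p)//B3LYP-D3(BJ)/def2-SVP in the gas phase. Set against B3LYP-D3(BJ)/def2-SVP, ωB97X-D/6-311+G(d,p)//B3LYP-D3(BJ)/def2-SVP raises the barrier, counted from the separated molecules, by 7.2 kcal/mol, both in electronic energy in the gas phase.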